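`CCC[C:8](=[CH2:3])[CH2:4][O:9][C:5]#[N:2]`

Start with what sits on the reacting atoms. C8 carries a propyl group and two methylene carbons, C3 and C4. C3 is joined to C8 by a double bond, while C4 carries the oxygen O9. O9 in turn carries a cyano group, with C5 triple-bonded to N2. Here is the step as drawn: `CCC[C:8](=[CH2:3])[CH2:4][O:9][C:5]#[N:2]>>CCC[C:8]([CH2:3][N:2]=[C:5]=[O:9])=[CH2:4]`. What must change? N2-C3 forms and O9-C4 breaks. Can you see the rest? C8-C3 drops to a single bond, C5-N2 drops to a double bond, C4-C8 rises to a double bond, and C5-O9 rises to a double bond as well. At the transition state the reacting atoms form a ring of six atoms.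

The step drawn here, read from left to right, is a [3,3]-sigmatropic rearrangement of an allylic cyanate or thiocyanate to an isocyanate or isothiocyanate.

What might you expect from these structures alone? The forecaster reasoned that the transition state would need no charge separation. The forecaster expected growing carbonyl character at C5 to weaken the breaking carbon-oxygen bond. It reasoned that the nitrogen of the cyano group would attack the alkene end readily. The forecaster thought the propyl group would have little influence on the barrier. It expected a barrier under that of an all-carbon rearrangement. And the energy of the whole step? The forecaster reasoned that the isocyanate would be the much more stable group. It argued that the cumulated carbon-oxygen double bond should be much stronger than the carbon-oxygen single bond plus the extra pi bond of the cyano group. It expected the step to run downhill.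

How high, then, is the climb? Unless something else is named, barriers are counted from the reactant at its lowest located minimum and given in electronic energy, in the gas phase, at ωB97M-V/def2-TZVP//B3LYP-D3(BJ)/def2-SVP. The calculation gives a 19.4 kcal/mol barrier at ωB97M-V/def2-TZVP//B3LYP-D3(BJ)/def2-SVP in the gas phase, in electronic energy, above the reactant at its lowest located minimum. The blind forecast of 25.0 kcal/mol for the barrier in electronic energy above the reactant at its lowest located minimum at ωB97M-V/def2-TZVP//B3LYP-D3(BJ)/def2-SVP in the gas phase lies 5.6 kcal/mol over the calculated value.

Does that number stay put if you keep the structures and change the method? Keeping the structures of the saddle point and of the minima on both sides as B3LYP-D3(BJ)/def2-SVP gave them, the barrier in electronic energy above the reactant at its lowest located minimum in the gas phase is 15.2 kcal/mol at B3LYP-D3(BJ)/def2-SVP, 18.5 kcal/mol at PBE0-D3(BJ)/def2-SVP, 16.4 kcal/mol at PBE0-D3(BJ)/def2-TZVP, 18.9 kcal/mol at ωB97X-D/6-311+G(d,p) and 19.4 kcal/mol at ωB97M-V/def2-TZVP. Now take the shifts from the first of those values, one at a time. To begin with, in electronic energy in the gas phase, the change from B3LYP-D3(BJ)/def2-SVP to PBE0-D3(BJ)/def2-SVP//B3LYP-D3(BJ)/def2-SVP raises the barrier, counted from the reactant at its lowest located minimum, by 3.3 kcal/mol. Next, in electronic energy in the gas phase, the change from B3LYP-D3(BJ)/def2-SVP to PBE0-D3(BJ)/def2-TZVP//B3LYP-D3(BJ)/def2-SVP raises the barrier, counted from the reactant at its lowest located minimum, by 1.2 kcal/mol. Finally, in electronic energy in the gas phase, the change from B3LYP-D3(BJ)/def2-SVP to ωB97X-D/6-311+G(d,p)//B3LYP-D3(BJ)/def2-SVP raises the barrier, counted from the reactant at its lowest located minimum, by 3.7 kcal/mol.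

Where does the step lead? The path ends with a reaction energy of -26.0 kcal/mol at ωB97M-V/def2-TZVP//B3LYP-D3(BJ)/def2-SVP in the gas phase, in electronic energy, between the minima at the two ends of the path. The same path shows a reaction energy of -29.8 kcal/mol at B3LYP-D3(BJ)/def2-SVP in the gas phase, in electronic energy, between the minima at the two ends of the path. You also get a reaction energy of -27.0 kcal/mol at ωB97M-V/def2-TZVP//B3LYP-D3(BJ)/def2-SVP in the gas phase, in electronic energy, between the reactant and the product, each at its lowest located minimum. The blind forecast of -21.0 kcal/mol for the reaction energy in electronic energy between the reactant and the product, each at its lowest located minimum at ωB97M-V/def2-TZVP//B3LYP-D3(BJ)/def2-SVP in the gas phase lies 6.0 kcal/mol over the calculated value.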